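Let us start with what is drawn, and I want you to read it slowly: `COc1cccc([C:2]#[N+:8][S-:5])c1.C[C:1]#[C:3]Br>>COc1cccc(-[c:2]2[n:8][s:5][c:1](C)[c:3]2Br)c1`. What sits on the reacting atoms? C2 carries a benzene ring, and that ring has a methoxy group in the meta position. C2 is joined to N8, which bears the formal positive charge, and N8 is joined to S5, which bears the formal negative charge. On the other partner, C1 carries a methyl group and C3 carries a bromine atom. What has to happen? Two bonds form, C2-C3 and S5-C1. The product, as drawn, holds a five-membered ring, with the bromine atom and the methyl group on neighbouring ring carbons. The step drawn here, read from left to right, is a 1,3-dipolar cycloaddition of a nitrile sulfide to an alkyne.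

The saddle point and the minima on both sides were optimised at B3LYP-D3(BJ)/def2-SVP. So you have one set of structures, and two questions are open. How high is the barrier at the level that produced them? And what do M06-2X/def2-TZVP and ωB97X-D/def2-SVP give as single points on those structures? Barriers are counted from the separated molecules; unless something else is named they are given in electronic energy, in the gas phase, at B3LYP-D3(BJ)/def2-SVP.

Begin with the level of the optimisation, where the calculation gives a barrier of 9.0 kcal/mol in electronic energy above the separated molecules at B3LYP-D3(BJ)/def2-SVP in the gas phase. Now leave the optimised structures as they are and recompute only the energy. The next single point comes out as a barrier of 15.4 kcal/mol in electronic energy above the separated molecules at M06-2X/def2-TZVP//B3LYP-D3(BJ)/def2-SVP in the gas phase. The remaining one stands at a barrier of 13.4 kcal/mol in electronic energy above the separated molecules at ωB97X-D/def2-SVP//B3LYP-D3(BJ)/def2-SVP in the gas phase.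

What about the step as a whole, from left to right? For the level of the optimisation, you get a reaction energy in electronic energy between the separate, relaxed molecules of the two sides at B3LYP-D3(BJ)/def2-SVP in the gas phase that comes to -81.1 kcal/mol. The first single point yields a reaction energy in electronic energy between the separate, relaxed molecules of the two sides at M06-2X/def2-TZVP//B3LYP-D3(BJ)/def2-SVP in the gas phase that comes to -80.7 kcal/mol. The second one yields a reaction energy in electronic energy between the separate, relaxed molecules of the two sides at ωB97X-D/def2-SVP//B3LYP-D3(BJ)/def2-SVP in the gas phase that comes to -86.5 kcal/mol.

Now return to the saddle point and ask how large each shift is, measured from the level of the optimisation. Take M06-2X/def2-TZVP again. Going from B3LYP-D3(BJ)/def2-SVP to M06-2X/def2-TZVP//B3LYP-D3(BJ)/def2-SVP, in electronic energy in the gas phase, raises the barrier, counted from the separated molecules, by 6.4 kcal/mol. The same question goes to ωB97X-D/def2-SVP. Going from B3LYP-D3(BJ)/def2-SVP to ωB97X-D/def2-SVP//B3LYP-D3(BJ)/def2-SVP, in electronic energy in the gas phase, raises the barrier, counted from the separated molecules, by 4.4 kcal/mol.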